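`COC(=O)[C:9]1=[C:7](c2cccc(Cl)c2)[CH2:8][O:6][C:1](=O)[CH2:2]1`

A: Start with what the drawing shows around the ring. C9 carries the methyl ester and C7 carries the chlorophenyl ring, and C9 and C7 are joined by the ring double bond. C8 is a methylene that sits between C7 and the ring oxygen O6. C2 is a methylene that sits between C9 and the ring carbonyl carbon C1.

B: So every atom of the ring has a distinct neighbourhood. What does the step do to it?

A: As drawn, the reaction is `COC(=O)[C:9]1=[C:7](c2cccc(Cl)c2)[CH2:8][O:6][C:1](=O)[CH2:2]1>>COC(=O)[C:9]([C:7](c1cccc(Cl)c1)=[CH2:8])=[CH2:2].O=[C:1]=[O:6]`. The step drawn here, read from left to right, is a retro-hetero-Diels-Alder loss of carbon dioxide from a 3,6-dihydro-2-pyranone to a diene.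

B: Read me the bonds that change.

A: C2-C1 breaks and C8-O6 breaks. C2-C9 rises to a double bond and C7-C8 rises to a double bond, while C9-C7 drops to a single bond. O6-C1 gains double-bond character, and C1 leaves with both of its oxygens as carbon dioxide.

B: And what stays where it was?

A: The ester group stays on C9 and the chlorophenyl ring stays on C7. The four carbons C2, C9, C7 and C8 remain as a chain, with C2 and C8 as its methylene ends.

B: Before any numbers, what would one expect from the structures alone? A forecaster worked from this drawing.

A: The forecaster reasoned that this would be a concerted extrusion through a single cyclic transition state, and it expected one stage with one saddle.

B: Would the two breaking bonds have to keep pace with each other?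

A: The forecaster argued that they need not. Stretching C8-O6 should put cation character on C8 and should make O6 carboxylate-like. Stretching C2-C1 would instead place carbanion character on C2, and the forecaster mistakenly thought that only the ester on C9 would stabilise it, when in fact such a charge is allylic and can spread onto C7 and the chlorophenyl ring. That stretch would also leave an acyl cation fragment, which the forecaster judged far less comfortable. The forecaster concluded that C8-O6 should be the bond further along at the transition state, with C2-C1 lagging but underway.

B: Where on the path should the saddle sit, and how high should it be?

A: The forecaster pictured both bonds as substantially stretched but incomplete there, and it concluded that the transition state would be central. The forecaster reasoned that the height would come from two strong sigma bonds breaking with only partial compensation at the transition state.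

B: Then let us walk the path. What are the terms?

A: For everything that comes now, energies are given in electronic energy at B3LYP-D3(BJ)/def2-SVP in the gas phase, unless something else is named, and a barrier is counted from the minimum at the reactant end of the path. For the bonds, by bond order is meant the Wiberg bond order in the IAO basis.

B: Take a point on the climb. What should I look at in the molecule there?

A: Look at the two ring bonds that break, the one at the carbonyl carbon and the one at the ring oxygen. At 24% of the stretch of the path in which the bonds change the electronic energy at B3LYP-D3(BJ)/def2-SVP in the gas phase is 31.0 kcal/mol above the minimum at the reactant end of the path, with C2-C1 at 1.57 Å (bond order 0.89), C8-O6 at 1.85 Å (0.70).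

B: Where is the top of the climb?

A: The transition state comes at 53% of the stretch of the path in which the bonds change. The calculation finds there a barrier in electronic energy above the minimum at the reactant end of the path at B3LYP-D3(BJ)/def2-SVP in the gas phase that comes to 44.1 kcal/mol. Beside it stands a barrier in electronic energy above the minimum at the reactant end of the path at ωB97M-V/def2-TZVP//B3LYP-D3(BJ)/def2-SVP in the gas phase that comes to 48.8 kcal/mol.

B: How does that compare with the height named in advance?

A: The blind forecast of 35.0 kcal/mol for the barrier in electronic energy above the minimum at the reactant end of the path at B3LYP-D3(BJ)/def2-SVP in the gas phase lies 9.1 kcal/mol under the calculated value.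

B: And the position of the saddle?

A: The blind forecast that the transition state would be central holds: judged by how far the bond changes have come, the transition state is central.

B: Do the two bonds change together or one after the other?

A: Take each bond at the midpoint of its change. C8-O6 is half changed at 42% of the stretch of the path in which the bonds change, and C2-C1 is half changed at 59% of that stretch. At the transition state, C2-C1 is less advanced than C8-O6. The blind forecast that C8-O6 would change before C2-C1 along the path holds: along the path C8-O6 changes before C2-C1.

B: What about the shape of the whole stretch?

A: The forecast that the path would run in one stage holds: along the path the bonds change in one stage.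

B: Go on past the saddle. What do the same two bonds look like at the far side of the stretch?

A: At 97% of the stretch of the path in which the bonds change the electronic energy at B3LYP-D3(BJ)/def2-SVP in the gas phase is 22.9 kcal/mol above the minimum at the reactant end of the path, with C2-C1 at 2.34 Å (bond order 0.09), C8-O6 at 2.45 Å (0.03). At 97% of that stretch the path is not yet at its end: the energy there lies 26.5 kcal/mol above the minimum at the product end of the path. The step as a whole has a reaction energy in electronic energy between the minima at the two ends of the path at B3LYP-D3(BJ)/def2-SVP in the gas phase that comes to -3.6 kcal/mol.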